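The forecaster could see the two structures and the bonds that change, and it could see no number from the calculation. Let us stand at the board and write down what it had: `CC(=O)[CH:7]=[N+:2]=[N-:6].C/[CH:3]=[CH:4]/C1OCCO1>>CC(=O)[C@@H:7]1[N:2]=[N:6][C@@H:4](C2OCCO2)[C@@H:3]1C`. As drawn, from left to right, this step is a 1,3-dipolar cycloaddition of a diazo compound to an alkene. Partner A is `CC(=O)[CH:7]=[N+:2]=[N-:6]`, which bears N2, N6 and C7, and partner B is `C/[CH:3]=[CH:4]/C1OCCO1`, which bears C3 and C4.

We take the drawing slowly. In partner A, C7 carries the acetyl group and one hydrogen, N2 bears the formal positive charge, and N6 is the terminal nitrogen with the formal negative charge. In partner B, C3 carries the methyl group and C4 carries the dioxolane ring. C7-C3 forms and N6-C4 forms, and a five-membered ring closes through C7, N2, N6, C4 and C3. C7-N2 and C3-C4 each drop to a single bond. The drawn product has no formal charges left, and N2 and N6 sit side by side in the new ring.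

From these structures the forecaster reasoned that the acetyl group would draw density from the diazo carbon toward itself. It expected C7-C3 to be less advanced at the transition state than N6-C4. The forecaster concluded that both bonds would still be long, with N6-C4 the shorter of the two. It argued that conjugation of the acetyl group with C7 would stabilise the dipole and raise the barrier from the complex. A double bond with a group on each carbon, facing the acetyl group, should add a further cost. Both bonds should stay distant from their final lengths with little rehybridization, and the forecaster concluded that the transition state would be early. It guessed a figure for the barrier and one for each of the two lengths.

Now we leave the drawing and open the calculation, beginning with geometry. As a yardstick we write down a C7-C3 distance of 1.54 Å at the product end of the path and an N6-C4 distance of 1.49 Å. Beneath them goes the saddle point, with a C7-C3 distance of 2.22 Å at the transition state. The forecast of 2.40 Å for C7-C3 came out 0.18 Å too long. Beside it we write an N6-C4 distance of 2.20 Å. The forecast of 2.20 Å for N6-C4 came out exactly right, which counts as a hit.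

Distances are one way of looking at the saddle point, and the sharing of electrons between atoms is another. Charges are IAO charges and bond orders are Wiberg bond orders in the IAO basis, at B3LYP-D3(BJ)/def2-SVP. The two new contacts carry a bond order of 0.36 for C7-C3 at the transition state and a bond order of 0.34 for N6-C4. The bonds already present in the partners carry a bond order of 1.21 for C7-N2, a bond order of 1.50 for C3-C4 and a bond order of 2.27 for N2-N6. Each new bond can also be set against its own whole course along the path. C7-C3 stands at 37% of its change in bond order, and N6-C4 stands at 35% of its change in bond order. At the transition state, C7-C3 and N6-C4 are about equally far along. The two forming bonds have made 36% of their change in bond order on average at the transition state. On the position of the saddle point, the blind forecast that the transition state would be early holds: this is an early transition state. The path has a single stage.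

How much charge has crossed between the partners by this point? The calculation leaves a net charge of 0.02 e on partner A at the transition state and a net charge of -0.02 e on partner B at the transition state.

We come to the energies last, and we should fix our convention before writing any of them down. What follows is electronic energy at ωB97M-V/def2-TZVP on geometries from B3LYP-D3(BJ)/def2-SVP in the gas phase, with each barrier counted from the complex of the two partners, wherever nothing else is named. Over the whole step the calculation has a reaction energy of -27.7 kcal/mol in electronic energy between the minima at the two ends of the path at ωB97M-V/def2-TZVP//B3LYP-D3(BJ)/def2-SVP in the gas phase. For the frontier orbitals of the two partners, the gap from the HOMO of partner A to the LUMO of partner B at B3LYP-D3(BJ)/def2-SVP, 7.2 eV, is larger than the gap from the HOMO of partner B to the LUMO of partner A at B3LYP-D3(BJ)/def2-SVP, 4.7 eV. Next comes the price of reshaping each partner for the saddle point: the electronic distortion energy of partner A at B3LYP-D3(BJ)/def2-SVP in the gas phase, 24.2 kcal/mol, is larger than that of partner B, 11.4 kcal/mol. Against that price we set an electronic interaction energy of -21.8 kcal/mol between the two distorted partners at the transition state at B3LYP-D3(BJ)/def2-SVP in the gas phase. The 24.2 kcal/mol of electronic energy to distort partner A, the 11.4 kcal/mol of electronic energy to distort partner B and the electronic interaction energy of -21.8 kcal/mol between them add up to the barrier of 13.8 kcal/mol in electronic energy above the separated molecules at B3LYP-D3(BJ)/def2-SVP in the gas phase. One figure remains for the board, and it is a 23.7 kcal/mol barrier in electronic energy above the complex of the two partners at ωB97M-V/def2-TZVP//B3LYP-D3(BJ)/def2-SVP in the gas phase. The blind forecast of 15.0 kcal/mol for the barrier in electronic energy above the complex of the two partners at ωB97M-V/def2-TZVP//B3LYP-D3(BJ)/def2-SVP in the gas phase came out 8.7 kcal/mol too low.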